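`[Rh+2:5]<-1<-2<-3<-4(<-[n:1]5c6c(C(N)=NS(N6C)(=O)=O)nc(c5-c5occ[cH:4]5)-c5occc5)([O:2]C(C)=[O:6])<-[cH-]5[cH]4[cH]1[cH]2[cH]35>>[Rh+2:5]<-1<-2<-3<-45(<-[n:1]6c(c(-c7occc7)nc7c6N(S(=O)(N=C7N)=O)C)-c6occ[c:4]65)(<-[O:2]=C(C)[OH:6])<-[cH]5[cH-]4[cH]3[cH]2[cH]15`

Begin at the amino group at the far end of the drawing. Its carbon belongs to a six-membered ring that also holds a sulfur with two oxo groups and a nitrogen with a methyl group. That ring is fused to a second six-membered ring with two nitrogens, and two neighbouring carbons of this second ring each carry a furan ring, joined through the carbon beside the furan oxygen. N1 of the second ring lends electrons to Rh5, and the furan on the carbon beside N1 offers C4, with H4 attached. At the start Rh5 holds cyclopentadienyl and acetate. O2 of the acetate sits on Rh5, while O6 hangs from the same acetate carbon without a bond to the metal.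

The step is a carbon-hydrogen cleavage at rhodium in which a bound carboxylate takes the hydrogen. As drawn, Rh5-C4 and H4-O6 form, and C4-H4 breaks. The origin of both energies and geometries is the neural network potential OrbMol v2. Opening the carboxylate chelate comes before this step and is not in the barrier.

The end form holds a new five-membered ring of Rh5, C4, two carbons and N1, and O6 carries the former H4 on an acetic acid that stays on the metal through O2. The drawing leaves several matters open. How far does C4 stand from Rh5 before H4 leaves? Does H4 cross in line between C4 and O6? What do N1 and O2 do on the metal meanwhile? How tall is the climb?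

At the start C4 touches Rh5, though the drawing shows no bond. Rh5-C4 is 2.49 Å at the outset, 2.19 Å at the top and 2.01 Å at the finish. C4-H4 passes from 1.08 Å at the outset to 1.30 Å at the top, and H4-O6 goes from 1.33 Å at the top to 0.98 Å at the finish. At the top the angle C4-H4-O6 comes to 172°. Rh5-N1 stands at 2.12 Å at the top, against 2.10 Å at the outset and 2.14 Å at the finish, and Rh5-O2 runs from 2.04 Å through 2.08 Å at the top to 2.15 Å. The angle N1-Rh5-C4 is 80° at the top and 78° at the finish, while the angle O2-Rh5-C4 is 96° at the top.

OrbMol v2 was fitted to ωB97M-V/def2-TZVPD; a small network trained at that level on similar steps corrected its electronic energies. The whole is a singly charged cation, computed without a counterion. The zero is the starting form, with gas-phase electronic energy. The step costs a 10.4 kcal/mol barrier. The path started from one initial conformer. The step ends 6.8 kcal/mol below its start, and the same profile gives 17.2 kcal/mol for the reverse step. Electronic energies contain no zero-point energy, and a hydrogen moves in this step.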